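How close do the two reacting carbons stand at the transition state? We put the reaction on the board: `c12c(c(C[C:8](C)C)n(c2ccc(c1)OC)Cc1ccc(cc1)Cl)C.O(C([CH:2]=[CH2:4])=O)C>>Clc1ccc(cc1)Cn1c2ccc(OC)cc2c(C)c1C[C:8]([CH2:4][CH:2]C(=O)OC)(C)C`. What happens here is an addition of a carbon radical to an alkene that bears an acceptor group.

Let us read the left side. In the substrate the radical centre is C8, which bears two methyl groups and a methylene group. That methylene group joins C8 to a ring carbon beside the ring nitrogen. The neighbouring ring carbon carries a methyl group, the ring nitrogen carries a chlorobenzyl group, and the benzene ring carries a methoxy group. In the methyl acrylate, C2 bears the ester group and C4 is the methylene end of the double bond.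

Now the right side. C8-C4 is the new bond, C4-C2 turns into a single bond, and in the product the radical centre is C2, beside the ester group.

We have two questions about the geometry. How long is C8-C4 at the transition state? And how much has C4-C2 stretched there? On the board we now write C8-C4 at 2.29 Å at the saddle point, with a C4-C2 separation of 1.36 Å in the transition state. Beside these goes C4-C2 at 1.32 Å at the reactant end. The third picture carries C4-C2 measuring 1.48 Å in the path's last minimum and C8-C4 at 1.56 Å at the product end of the path.

Then the energies. For these we agree that numbers mean gas-phase electronic energy, counted from the complex of the two partners. The geometries and energies were taken from a neural network potential, OrbMol v2. How high is the climb to this transition state? The calculation finds a barrier of 4.2 kcal/mol. And what does the whole step release or cost? The step comes out with a reaction energy of -22.0 kcal/mol, between the two end minima. Just one starting conformer and arrangement of the partners was followed. The potential was trained to match ωB97M-V with def2-TZVPD.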